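The forecaster could see the structures and the bonds that change, and it could see no number of the calculation. The reaction as drawn is `C[S:5]Cc1ccccc1Cl.N#C[CH2:9][Br:2]>>C[S@+:5](Cc1ccccc1Cl)[CH2:9]C#N.[Br-:2]`. The step drawn here, read from left to right, is a bimolecular alkylation of a sulfide by an alkyl halide to a sulfonium salt. Partner A is `C[S:5]Cc1ccccc1Cl`, which bears S5, and partner B is `N#C[CH2:9][Br:2]`, which bears Br2 and C9. In partner A, S5 carries a methyl group and a benzyl group, and the six-membered ring of that benzyl group bears a chlorine on the carbon next to the one that holds the methylene. In partner B, C9 carries the cyano group and Br2. S5-C9 forms and C9-Br2 breaks. Two neutral molecules go in, and a cation with its positive charge on S5 comes out beside a bromide anion.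

The forecaster pictured the lone pair of S5 attacking C9 with bromide leaving in the same move. The forecaster judged the sulfide to be a moderately good nucleophile. The chlorine on the ring was thought to dampen that nucleophilicity slightly. The forecaster expected a strongly activated electrophile at C9. The cyano group next to C9 should ease a partly anionic transition state by spreading charge. Bromide should serve as a good leaving group, and the small methylene carbon should be easy to approach. The forecaster guessed the barrier above the encounter complex from these points. The forecaster reasoned that a sulfur nucleophile should form a longer bond than a nitrogen or oxygen one. S5-C9 should therefore be stretched at the transition state. C9-Br2 was expected to be elongated from its resting value. The forecaster argued that the cyano group should favour a synchronous transition state. It reasoned that the solvated ion pair should lie close in energy to the reactants. The forecaster concluded that the transition state should be central, with bond forming and bond breaking equally advanced.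

The calculation begins at the saddle point itself. There the optimised structure has a single imaginary frequency of 412i cm-1, and along the path the bonds change in one stage. Energies come next. The level is ωB97M-V/def2-TZVP//B3LYP-D3(BJ)/ma-def2-SVP (with p functions on hydrogen) in a conductor-like polarizable continuum model of acetonitrile and the energies are given in electronic energy, unless something else is named; a barrier is counted from the complex of the two partners; the geometries were optimised in that medium too. The saddle point can be taken apart into the two distorted partners and the contact between them. The 0.3 kcal/mol of electronic energy to distort partner A, the 25.6 kcal/mol of electronic energy to distort partner B and the electronic interaction energy of -16.2 kcal/mol between them add up to the barrier of 9.7 kcal/mol in electronic energy above the separated molecules at B3LYP-D3(BJ)/ma-def2-SVP (with p functions on hydrogen) in a conductor-like polarizable continuum model of acetonitrile. Of the two partners, the electronic distortion energy of partner B at B3LYP-D3(BJ)/ma-def2-SVP (with p functions on hydrogen) in a conductor-like polarizable continuum model of acetonitrile, 25.6 kcal/mol, is larger than that of partner A, 0.3 kcal/mol. The continuum has its own entry in this count. Going from the gas phase to a conductor-like polarizable continuum model of acetonitrile at B3LYP-D3(BJ)/ma-def2-SVP (with p functions on hydrogen), both on the geometries optimised in a conductor-like polarizable continuum model of acetonitrile, in electronic energy, lowers the barrier, counted from the separated molecules, by 6.2 kcal/mol. What remains is the barrier counted from the complex. The first figure is a barrier in electronic energy above the complex of the two partners at B3LYP-D3(BJ)/ma-def2-SVP (with p functions on hydrogen) in a conductor-like polarizable continuum model of acetonitrile that comes to 13.9 kcal/mol. One caution: in a basis of this size each partner borrows the other's basis functions once the two are close, which lowers the complex and the transition state by a few kcal/mol against the separated molecules (basis-set superposition). Single-point energies on the same geometries carry the series on. They start with a barrier in electronic energy above the complex of the two partners at B3LYP-D3(BJ)/def2-TZVP//B3LYP-D3(BJ)/ma-def2-SVP (with p functions on hydrogen) in a conductor-like polarizable continuum model of acetonitrile that comes to 13.5 kcal/mol. Next comes a barrier in electronic energy above the complex of the two partners at M06-2X/def2-TZVP//B3LYP-D3(BJ)/ma-def2-SVP (with p functions on hydrogen) in a conductor-like polarizable continuum model of acetonitrile that comes to 20.9 kcal/mol. Then comes a barrier in electronic energy above the complex of the two partners at ωB97X-D/def2-TZVP//B3LYP-D3(BJ)/ma-def2-SVP (with p functions on hydrogen) in a conductor-like polarizable continuum model of acetonitrile that comes to 22.2 kcal/mol. Closing the series stands a barrier in electronic energy above the complex of the two partners at ωB97M-V/def2-TZVP//B3LYP-D3(BJ)/ma-def2-SVP (with p functions on hydrogen) in a conductor-like polarizable continuum model of acetonitrile that comes to 22.2 kcal/mol. The blind forecast of 21.0 kcal/mol for the barrier in electronic energy above the complex of the two partners at ωB97M-V/def2-TZVP//B3LYP-D3(BJ)/ma-def2-SVP (with p functions on hydrogen) in a conductor-like polarizable continuum model of acetonitrile lies 1.2 kcal/mol under the calculated value and counts as a hit. Past the saddle point, the step as a whole comes with a -5.9 kcal/mol reaction energy in electronic energy between the minima at the two ends of the path at ωB97M-V/def2-TZVP//B3LYP-D3(BJ)/ma-def2-SVP (with p functions on hydrogen) in a conductor-like polarizable continuum model of acetonitrile.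

The geometry is the next question, and the bond being made comes up for inspection here. The optimised structures have an S5-C9 distance of 1.83 Å at the product end of the path and an S5-C9 distance of 2.45 Å at the transition state. The forecast of 2.35 Å for S5-C9 is 0.10 Å shorter than the calculated value and counts as a hit. The bond being broken is the other distance to inspect. Its structures have a C9-Br2 distance of 1.98 Å at the reactant end of the path and a C9-Br2 distance of 2.52 Å at the transition state. The forecast of 2.45 Å for C9-Br2 is 0.07 Å shorter than the calculated value and counts as a hit.

For the look of the transition state, the measure shifts from distances to bonding. Bond orders are Wiberg bond orders in the IAO basis and charges are IAO charges, at B3LYP-D3(BJ)/ma-def2-SVP (with p functions on hydrogen). The saddle point has a bond order of 0.39 for S5-C9 at the transition state and a bond order of 0.43 for C9-Br2. Put on the scale between the two ends of the path, S5-C9 stands at 41% of its change in bond order, and C9-Br2 stands at 56% of its change in bond order. The two forming and breaking bonds have made 49% of their change in bond order on average, and the structure has a synchronicity of 0.84 at the transition state. The motion across the saddle point gives a further view of the same two bonds. S5-C9 makes up 53% of the stretching of the two forming and breaking bonds in the imaginary mode, and C9-Br2 makes up 47% of the stretching of the two forming and breaking bonds in the imaginary mode. The blind forecast that the transition state would be central holds: this is a central transition state.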